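Let us put two molecules on the board, side by side. Here is the one with the silicon group: `C[Si](C)(C)O[C@@H:4]1[CH:3]=[CH:1][C:7]1=O`. Here is its partner: `O=[C:7]1[CH:1]=[CH:3][C@H:4]1c1ccncc1`. Each has a four-membered ring that holds a ketone and one double bond. C7 is the carbonyl carbon, C1 and C3 carry the double bond, and C4 is the saturated carbon that closes the ring back onto C7.

C4 is where the two differ, and they differ in nothing else. In the trimethylsiloxy member C4 carries an oxygen, and that oxygen bears a silicon with three methyl groups. In the 4-pyridyl member C4 carries a carbon of a six-membered ring, with the ring nitrogen across from the point of attachment.

Now we open the ring. The products are `C[Si](C)(C)O/[CH:4]=[CH:3]\[CH:1]=[C:7]=O` and `O=[C:7]=[CH:1]/[CH:3]=[CH:4]\c1ccncc1`. C7-C4 breaks, C7-C1 rises to a double bond, C1-C3 drops to a single bond and C3-C4 rises to a double bond. The varied group therefore stands directly on an atom that loses a bond.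

What does the exchange of that one group do to the barrier? How long is the breaking bond at each saddle point? Where on the path does each saddle point stand, and where does each step end?

We begin with the energies: what follows is electronic energy at ωB97M-V/def2-TZVP on geometries from B3LYP-D3(BJ)/def2-SVP in the gas phase wherever nothing else is named, with each barrier counted from the reactant at its lowest located minimum. For the barrier, going from the trimethylsiloxy member to the 4-pyridyl member lowers the barrier in electronic energy above the reactant at its lowest located minimum at ωB97M-V/def2-TZVP//B3LYP-D3(BJ)/def2-SVP in the gas phase by 10.1 kcal/mol, from 37.8 kcal/mol to 27.7 kcal/mol.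

Next come the two transition states, with one convention for the board: by bond order is meant the Wiberg bond order in the IAO basis, at B3LYP-D3(BJ)/def2-SVP. The varied group stands on C4. The next bond to ask about is C7-C4. How far apart are its two carbons at each saddle point? In the calculation, C7-C4 at the transition state of the 4-pyridyl member, 2.15 Å, is longer than that bond at the transition state of the trimethylsiloxy member, 2.10 Å.

And where does each saddle point stand between the ring and the open chain? Here the transition state of the trimethylsiloxy member is central, and the transition state of the 4-pyridyl member is late.

Now the end of the step, with the open chains on the board. For these, the reaction energy in electronic energy between the reactant and the product, each at its lowest located minimum at ωB97M-V/def2-TZVP//B3LYP-D3(BJ)/def2-SVP in the gas phase for the trimethylsiloxy member, -7.2 kcal/mol, is lower than that for the 4-pyridyl member, -4.8 kcal/mol.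

One last look at the two barriers: the barrier in electronic energy above the reactant at its lowest located minimum at B3LYP-D3(BJ)/def2-SVP in the gas phase for the trimethylsiloxy member, 34.1 kcal/mol, is higher than that for the 4-pyridyl member, 23.6 kcal/mol.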